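`[F:6][C:5][F:7].Fc1cccc([C:9]#[C:3]C(F)(F)F)c1`

Which bonds have to be made and broken between C5, C9 and C3 in `[F:6][C:5][F:7].Fc1cccc([C:9]#[C:3]C(F)(F)F)c1>>Fc1cccc([C:9]2=[C:3](C(F)(F)F)[C@@:5]2([F:6])[F:7])c1`?

The step drawn here, read from left to right, is an addition of a singlet carbene to an alkyne (a cyclopropene forms).

What does each molecule bring to the step? `[F:6][C:5][F:7]` is difluorocarbene: its carbon, C5, carries F6 and F7, has two bonds in all, and has no charge drawn on it. `Fc1cccc([C:9]#[C:3]C(F)(F)F)c1` has a triple bond between C9 and C3, and the two ends of that bond bear different groups. C9 is attached to a phenyl ring with one fluorine in the meta position, and C3 is attached to a trifluoromethyl group.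

Which bonds change in the drawing? Two bonds form, C5-C9 and C5-C3, and both of them end at C5. None breaks as drawn. C9-C3 is drawn triple on the left of the arrow and double on the right.

What is new in the product? `Fc1cccc([C:9]2=[C:3](C(F)(F)F)[C:5]2([F:6])[F:7])c1` holds a three-membered ring of C5, C9 and C3, all three of them carbon. C5 now bears two ring bonds beside its two fluorines. C9 now bears C5 and the phenyl ring, and C3 now bears C5 and the trifluoromethyl group, with the ring double bond between these two atoms.

B3LYP-D3(BJ)/def2-SVP, gas phase, for energies, geometries and harmonic frequencies alike; in this class two molecules meet at the saddle point, and both barriers count from the separated molecules.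

No vibration is ever at rest; what all of them keep at absolute zero is the zero-point energy, and its change enters the barrier.

With zero-point energy the barrier of this step reads 6.6 kcal/mol, in electronic energy 5.7 kcal/mol: they differ by the correction, +0.9 kcal/mol.

Among 94 steps of this class the correction runs from +0.6 kcal/mol to +0.9 kcal/mol in four cases of five, with +0.8 kcal/mol as its median; the step told here lies at the upper end of that range.

With 0.8 kcal/mol added, the electronic barrier met the barrier with zero-point energy within 0.2 kcal/mol in at least four of five counted steps; the same serves for a further step of the class.

Checked on this step itself: 6.5 kcal/mol from the rule, 6.6 kcal/mol from the calculation, a distance of 0.1 kcal/mol, inside the margin.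

How often such an estimate holds was counted on some computed cases of the class; for further cases it may hold less often.

This step's electronic barrier is better taken from ωB97M-V/def2-TZVP, which on the same geometries gives 13.0 kcal/mol.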